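`C[C:6]1(C)[C:3](=O)[O:5][C@@H:8]1c1ccoc1>>C[C:6](C)=[CH:8]c1ccoc1.O=[C:3]=[O:5]`

`COc1ccccc1[C@H:8]1[O:5][C:3](=O)[C:6]1(C)C>>COc1ccccc1[CH:8]=[C:6](C)C.O=[C:3]=[O:5]`

One class holds both reactions shown: taken from left to right as drawn, either one is a loss of carbon dioxide from a beta-lactone ([2+2] cycloreversion to an alkene).

A single group separates the two reactions: the group on C8 is 3-furyl in the 3-furyl member and 2-methoxyphenyl in the 2-methoxyphenyl member. The left-hand side of each reaction is one molecule, built on a four-membered ring with one oxygen atom in it. The atoms of that ring are C3, O5, C8 and C6. C3 carries the carbonyl oxygen, and C6 carries two methyl groups. The right-hand side of each reaction is two molecules: an alkene and carbon dioxide. The ring opens at two bonds, for both members alike: C6-C3 breaks and C8-O5 breaks. C6-C8 rises to a double bond, and this is the double bond of the alkene. O5-C3 rises to a double bond, which leaves C3 and its two oxygens as carbon dioxide. The changed group sits directly on C8, an atom whose bonds change. On the left-hand side, C8 is the ring atom bonded to O5. On the right-hand side, C8 is one end of the alkene double bond. Within the group, on both sides, the furan oxygen of the 3-furyl member stands two bonds from the carbon bonded to C8. The methoxy group of the 2-methoxyphenyl member stands on the ring carbon next to the carbon bonded to C8.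

Two reaction energies within 1.0 kcal/mol of each other are too close to call; otherwise the more negative one is named as the lower; the four reaction energies are electronic energies, computed at B3LYP-D3(BJ)/def2-SVP; the structures of reactants and products were optimised once, in the gas phase, and both media use them; for both members the reaction energy is taken between the separate, relaxed molecules of the two sides, right-hand side less left-hand side. In the gas phase the reaction energy of the 3-furyl member is -11.6 kcal/mol and that of the 2-methoxyphenyl member -7.5 kcal/mol: a difference of 4.1 kcal/mol, and the 3-furyl member lies lower. The reaction energies in a conductor-like polarizable continuum model of toluene are -10.4 kcal/mol (the 3-furyl member) and -6.6 kcal/mol (the 2-methoxyphenyl member): the 3-furyl member is lower in reaction energy by 3.8 kcal/mol. Subtracting the 3-furyl member's reaction energy from the 2-methoxyphenyl member's gives the energy of a formal exchange: the 2-methoxyphenyl member's reaction forwards, the 3-furyl member's backwards. Putting the conductor-like model of toluene in place of the gas phase shifts the 3-furyl member's reaction energy by +1.2 kcal/mol and the 2-methoxyphenyl member's by +0.9 kcal/mol; that takes the difference from +4.1 kcal/mol to +3.8 kcal/mol: a change of 0.3 kcal/mol. The count for this class covers 196 pairs built from 106 reactions: 0.3 kcal/mol is the median size of a difference's change, 1.4 kcal/mol that of a reaction energy's shift; in eight pairs out of ten the change is 0.5 kcal/mol or less; a lower member can be named in the gas phase in 140 pairs: in the conductor-like model of toluene the same member is lower in 133, the other in none, and the call is too close in 7; that count includes this pair. If the pair is a new one of this class, no correction is applied: the difference in the gas phase is taken over in the conductor-like model of toluene, and eight times out of ten that misses by 0.5 kcal/mol or less; the lower member stays the lower in 133 of 140 pairs that can be ranked; one reaction energy alone shifts by 1.4 kcal/mol in the median, at least double the 0.3 kcal/mol of a difference; agreement between the two settings is counted; the accuracy of the continuum model is a separate matter. Held against that rule, this pair's difference changes by 0.3 kcal/mol, within the rule's 0.5 kcal/mol; in the gas phase as in the conductor-like model of toluene, the lower reaction energy belongs to the 3-furyl member.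

How often such an estimate holds was counted on some computed cases of the class; for further cases it may hold less often.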